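Which bonds have to be made and broken in `CC(=O)[C:9]#[N+:8][O-:1].Fc1ccc([C:6]#[CH:4])cc1>>CC(=O)[c:9]1[n:8][o:1][c:6](-c2ccc(F)cc2)[cH:4]1`, and what barrier does this step have?

As drawn, from left to right, this step is a 1,3-dipolar cycloaddition of a nitrile oxide to an alkyne.

Two bonds have to be made, C9-C4 and O1-C6, and no bond breaks outright. Among the bonds already present, C9-N8 drops from a triple to a double bond, and C4-C6 also drops from a triple to a double bond.

The nitrile oxide `CC(=O)[C:9]#[N+:8][O-:1]` carries an acetyl group on C9. C9 is triple-bonded to N8, which bears a formal positive charge, and N8 is bonded to O1, which bears a formal negative charge; the molecule as a whole is neutral. The carbonyl group of the acetyl substituent takes no part in the bond changes as drawn. The alkyne `[CH:4]#[C:6]c1ccc(F)cc1` is terminal: C4 bears a hydrogen, and C6 bears a para-fluorophenyl group. That aromatic substituent and its fluorine also lie outside the bond changes as drawn.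

The drawing fixes the orientation of the two partners. C9 of the nitrile oxide bonds to C4, the hydrogen-bearing end of the alkyne, and O1 bonds to C6, the end that carries the para-fluorophenyl group. At the saddle point the reacting atoms form a ring of five atoms: O1, N8, C9, C4 and C6.

The product `CC(=O)[c:9]1[cH:4][c:6](-c2ccc(F)cc2)[o:1][n:8]1` contains a new isoxazole ring and has no formal charges. In that ring C9 bears the acetyl group, C4 its hydrogen, and C6 the para-fluorophenyl group.

Gas phase, electronic energies, barriers from the separated molecules; the geometries come from B3LYP-D3(BJ)/def2-SVP. At B3LYP-D3(BJ)/def2-SVP this step's barrier is 4.3 kcal/mol, at ωB97M-V/def2-TZVP 10.9 kcal/mol: a move by +6.6 kcal/mol. Among the 107 steps of its class computed alike the median move is +4.4 kcal/mol; between +3.4 kcal/mol and +6.1 kcal/mol lie eight of ten: this step lies over the upper end of that span. For a next step of this class computed alike: add the class's median to the barrier at B3LYP-D3(BJ)/def2-SVP and allow for 1.7 kcal/mol: so near the sum came to the barrier at ωB97M-V/def2-TZVP in eight of ten or more of these steps. This step's own sum, 8.7 kcal/mol, misses its barrier at ωB97M-V/def2-TZVP by 2.2 kcal/mol: more than the allowance.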